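In `C/[CH:9]=[CH:7]/[CH:8]=[CH2:1]` a methyl group sits on C9, while C1 at the other end of the four-carbon chain is an unsubstituted methylene end. In `C=C[CH:2]=[O:3]` the carbonyl carbon C2 bears a vinyl group, and this vinyl group takes no part in the step. What reacts is the carbon-oxygen double bond.

Which bonds must change to reach `C=C[C@@H:2]1[C@@H:9](C)[CH:7]=[CH:8][CH2:1][O:3]1`? C9-C2 forms and C1-O3 forms. C9-C7 drops to a single bond, C8-C1 drops to a single bond, C2-O3 drops to a single bond, and C7-C8 rises to a double bond. At the transition state the reacting atoms form a ring of six atoms, in the exo shape.

How high is the saddle point, and in which kind of energy? A convention comes before any answer: what follows is electronic energy at ωB97M-V/def2-TZVP on geometries from B3LYP-D3(BJ)/def2-SVP in the gas phase wherever nothing else is named, with each barrier counted from the separated molecules. The calculation finds a barrier of 28.6 kcal/mol in electronic energy above the separated molecules at ωB97M-V/def2-TZVP//B3LYP-D3(BJ)/def2-SVP in the gas phase.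

What does zero-point energy do to this value? With it included, the same saddle point has a barrier of 30.7 kcal/mol in electronic energy with zero-point energy above the separated molecules at ωB97M-V/def2-TZVP//B3LYP-D3(BJ)/def2-SVP in the gas phase.

And the enthalpy? Here the computed value is a barrier of 29.6 kcal/mol in enthalpy above the separated molecules at ωB97M-V/def2-TZVP//B3LYP-D3(BJ)/def2-SVP in the gas phase.

What happens on the way to free energy? In the harmonic treatment the result is a barrier of 43.7 kcal/mol in free energy (harmonic, 1 atm) above the separated molecules at ωB97M-V/def2-TZVP//B3LYP-D3(BJ)/def2-SVP in the gas phase.

How are the softest vibrations handled? In the treatment after Grimme each vibration's entropy lies between that of a harmonic oscillator and that of a free rotor, closer to the rotor the softer the vibration is, while zero-point energy and enthalpy stay harmonic. Treated this way, the step shows a barrier of 44.0 kcal/mol in free energy (low modes after Grimme, 1 atm) above the separated molecules at ωB97M-V/def2-TZVP//B3LYP-D3(BJ)/def2-SVP in the gas phase.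

Does the standard state matter? With the other standard state the step has a barrier of 42.2 kcal/mol in free energy (low modes after Grimme, 1 M) above the separated molecules at ωB97M-V/def2-TZVP//B3LYP-D3(BJ)/def2-SVP in the gas phase.

From where is the count taken? The two partners can also start from the complex that they form, and from there the saddle point stands at a barrier of 30.1 kcal/mol in electronic energy above the complex of the two partners at ωB97M-V/def2-TZVP//B3LYP-D3(BJ)/def2-SVP in the gas phase.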